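Start with the step as drawn: `CC(C)[C:7]1([NH2:8])C[CH2:5]1.[NH:6]=[CH2:1]>>[H]/[N:8]=[C:7](/C[CH2:5][CH2:1][NH2:6])C(C)C`. What sits on C7? You find four groups there: an isopropyl group, the amino nitrogen N8, the methylene carbon C5 and another methylene carbon that carries no label. C7, C5 and that unlabelled carbon make up a three-membered ring, and C7 bears no hydrogen of its own. N8 carries two hydrogens, and H8 is one of them. What about the partner? `[CH2:1]=[NH:6]` is methanimine: C1 is a methylene carbon with a double bond to N6, and N6 bears one hydrogen. This step belongs to a class. By its class are meant the steps of two public data sets, computed anew, that share its pattern of bonds formed, broken and changed in order between the same elements.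

So which bonds change? You can count two that form and two that break. C5-C7 breaks, and the three-membered ring opens there. C1-C5 forms, a new carbon-carbon bond between the methylene end of the opened ring and the carbon of methanimine. N8-H8 breaks and N6-H8 forms, and with that H8 passes from the amino nitrogen to the imine nitrogen. Two other bonds change their order: C7-N8 rises to a double bond, and C1-N6 drops to a single bond. At the saddle point the reacting atoms C1, C5, C7, N8, H8 and N6 form a ring of six atoms. And the groups on C7? The isopropyl group and the unlabelled ring carbon stay attached to it, and neither has a bond that changes.

What is new in the product, `[H]/[N:8]=[C:7](/C[CH2:5][CH2:1][NH2:6])C(C)C`? It is an open chain. C7 bears a double bond to N8, which keeps one hydrogen, and C5 is bonded to C1. N6 closes the chain as an amino group, with H8 as one of its two hydrogens.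

Counted from the separated molecules: electronic energies, gas phase, geometries from B3LYP-D3(BJ)/def2-SVP throughout. 50.4 kcal/mol at M06-2X/def2-TZVP, 49.6 kcal/mol at ωB97M-V/def2-TZVP: this step's barrier moves by -0.8 kcal/mol between the two. For that change the class's median is +1.9 kcal/mol over 88 steps computed alike; eight of ten lie between +0.4 kcal/mol and +2.6 kcal/mol; this step lies under the lower end of that span. A next step of this class computed alike: its barrier at M06-2X/def2-TZVP plus the class's median, give or take 1.5 kcal/mol, is what to expect at ωB97M-V/def2-TZVP: it held in eight of ten or more of these steps. This step's own sum, 52.3 kcal/mol, misses its barrier at ωB97M-V/def2-TZVP by 2.7 kcal/mol: more than the allowance; without the median added the miss is 0.8 kcal/mol; this step is one of the 88 steps counted.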